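We begin with the groups that flank each moving bond, and the opening drawing on the board is `c1(cccc(c1)[CH2:1][n:4]1nc2[c:6](CN(C)C2)[c:5]1-[c:7]1[c:2](Cl)ccc[cH:3]1)O`, compound P, where a fused pyrazole carries a chlorophenyl ring through C5-C7. Next to the axis of compound P, C6 belongs to a fused ring, N4 bears a methylene carbon, C3 bears a hydrogen and C2 bears a chlorine. That methylene carbon leads on to a hydroxyphenyl ring, and the fused ring holds a nitrogen with a methyl group on it. The origin of geometries and energies is OrbMol v2, a neural network potential. In the flat form of compound P N4 lines up with C3, and C6 with C2.

Beside it we draw `c1c(c2ccncc2cc1)O[CH2:13][c:11]1[n:14]([c:15]2ccccc2n1)-[c:9]1[cH:16]cc(F)c[c:10]1Cl`, compound Q, a benzimidazole whose ring nitrogen N14 holds, through N14-C9, a phenyl ring with chlorine and fluorine on it. Around N14-C9 of compound Q, C10 bears a chlorine, C16 bears a hydrogen, C11 bears a methylene carbon and C15 belongs to a fused ring. Here the methylene carbon carries an oxygen, and that oxygen links on to an isoquinoline. In the flat form of compound Q C11 lines up with C16, and C15 with C10.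

Last comes `O=c1[c:19]([CH2:23]C=O)[c:25]([c:17]2cc(ccc2[nH]1)Cl)-[c:24]1[c:18](Cl)ccc[cH:20]1`, compound R, a quinolinone with a chlorine on its benzo ring, joined through C25-C24 to a chlorophenyl ring. Around C25-C24 of compound R, C19 bears a methylene carbon, C17 belongs to a fused ring, C18 bears a chlorine and C20 bears a hydrogen. Its methylene carbon, C23, ends in an aldehyde, and the lactam carbonyl and its nitrogen follow C19 around the ring. Going through the plane brings C19 of compound R past C20 and C17 past C18.

In each the step is the passage of two joined aromatic rings through a common plane. We now put one question to all of these drawings: how do the barriers rank? Before any energy goes on the board, we follow the geometry along each path. The angle between the two ring planes of compound P moves from about 65° through 2° at the saddle point to about 70°. The twist of one ring against the other of compound Q moves from about 70° through 9° at the saddle to about 70°. At the transition state the twist of one ring against the other of compound R comes to 17°; it is about 75° at the start and about 80° at the end. A turn about C23-C19 of compound R comes with the motion. The potential was fitted to ωB97M-V with def2-TZVPD. Now we look at the hydrogens that meet along the way. At the saddle point, where N4 of compound P meets C3, H1···H3 is down to 1.80 Å. Where C11 of compound Q passes C16, H13···H16 closes to 1.81 Å at the saddle point. Where C19 of compound R passes C20, the nearest approach is H23···H20 at 1.92 Å.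

The scale is gas-phase electronic energy, from the first minimum. On that scale we read a saddle point 12.9 kcal/mol above the start for compound P and a 33.0 kcal/mol barrier for compound Q. The last drawing gives a saddle point 38.8 kcal/mol above the start for compound R. A single starting conformer stands behind each barrier. The end minus the start of compound P is 0.5 kcal/mol, too little to call one the lower. End minus start of compound Q is 0.3 kcal/mol, too little to call one the lower. The barriers rise in the order compound P, compound Q, compound R. The step of compound R ends 1.7 kcal/mol above its start. A single transition state was found per molecule, and more may exist. We step back and read the whole board once again. These are different molecules, so a gap in barrier need not come from the axis alone.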